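`C[C@@:1]12[C:10](=[O:2])[CH2:4][C@@H:3]1[NH:8]2`

Student: Given only the two drawn structures, what would one guess about this ring opening with its hydrogen shift, and how high and how long do the calculated numbers come out?

Tutor: Let me begin where the forecaster began. Its first thought concerned the skeleton: the forecaster pictured a small bicycle that would gain from opening. It reasoned that cleaving the shared bond should relieve both small rings at once. The forecaster argued that the lone pair on N8 could push toward C1 as that bond stretches, and it reasoned that the methyl group on C1 would help carry the positive charge that develops there. To the forecaster, C4 was the carbon next to the carbonyl group, and it thought that H4 should therefore be acidic and poised beside C3. It pictured H4 moving as a proton, with the carbonyl group expected to take up the electron pair.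

Before we go further, here is what anyone can read off the drawings. The reactant is `C[C@@:1]12[C:10](=[O:2])[CH2:4][C@@H:3]1[NH:8]2` and the product is `C[C+:1]1[C:10]([O-:2])=[CH:4][CH2:3][NH:8]1`. C1 bears the methyl group and is bonded to C3, N8 and C10 in the reactant. Between the two drawings C1-C3 breaks, C4-H4 breaks and C3-H4 forms. The product is a single five-membered ring, drawn with a formal positive charge on C1 and a formal negative charge on O2.

Now to the guesses themselves. The forecaster reasoned that the two events are coupled, so the carbon-carbon bond should be clearly stretched but not severed at the saddle point. It expected the proton to sit closer to C4 than to C3, since it thought that negative charge on C3 would build only as the carbon-carbon bond lengthens. On the barrier, the forecaster argued that the opening of the rings and the push from nitrogen and the carbonyl group should bring the cost below that of a bare hydrogen shift. It also thought that separating charge and breaking a carbon-carbon bond would keep the activation from vanishing. On character, the forecaster judged that the transition state would be central.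

Bond orders (Wiberg, IAO basis) and IAO charges are ours, at B3LYP-D3(BJ)/def2-SVP on the geometries of the data set of Grambow, Pattanaik and Green, as is any energy named at that level. The saddle point and the energies at B97-D3/def2-mSVP are that set's own: electronic energies in the gas phase, each side as the set optimised it. The set checked that the motion of the imaginary mode fits the bonds that change, and it reports no path followed down from the saddle point.

Take the geometry next. In the reactant the calculation gives C1-C3 measuring 1.53 Å in the reactant and C4-H4 measuring 1.10 Å. At the saddle point it gives lengths of 1.18 Å for C3-H4 and 1.65 Å for C1-C3 and 1.60 Å for C4-H4 at the transition state. The guess that the proton would sit closer to C4 than to C3 does not hold. The bond orders tell how much bonding each of these distances stands for: the calculation gives C3-H4 with a bond order of 0.54, and the bond order of C1-C3 at the transition state, 0.61, is larger than that of C4-H4, 0.20. On how far each has come: C4-H4 has made 79% of its change in bond order at the transition state, and C1-C3 has made 32% of its change in bond order. For the new bond to hydrogen, C3-H4 has made 59% of its change in bond order. Comparing the carbon-carbon bond with the two bonds to hydrogen: C4-H4 is further along than C1-C3 at the transition state, and C3-H4 is further along than C1-C3 at the transition state. Averaged over all three, the three forming and breaking bonds have made 57% of their change in bond order on average at the transition state.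

The charges speak to the picture of a proton. On the hydrogen the calculation gives a charge of 0.15 e on H4 in the reactant and a charge of 0.32 e on H4 at the transition state. At the saddle point it also gives a charge of -0.15 e on C3 and a charge of 0.15 e on C1.

Then the energies. The calculation gives a 91.5 kcal/mol barrier above the reactant. For the step as a whole it gives a reaction energy that comes to -13.2 kcal/mol. For the way back it gives a reverse barrier above the product that comes to 104.7 kcal/mol.

Now the verdicts, item by item. On the carbon-carbon distance: the blind forecast of 2.15 Å for C1-C3 at the transition state was 0.50 Å too long. On the breaking bond to hydrogen: the forecast of 1.35 Å for C4-H4 was 0.25 Å too short. On the character of the saddle point: the blind forecast that the transition state would be central holds: the saddle point is central. On the energy: the blind forecast of 28.0 kcal/mol for the barrier was 63.5 kcal/mol too low.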